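`N/[CH:6]=[N:2]/[CH2:7][OH:8]`

Start with what the drawing puts on the reacting atoms: C6 carries an amino group and one hydrogen, C7 carries two hydrogens, O8 is a hydroxyl oxygen with its hydrogen, and N2 stands between C6 and C7 with no hydrogen of its own, all in `N/[CH:6]=[N:2]/[CH2:7][OH:8]>>N[CH:6]([N:2]=[CH2:7])[OH:8]`. The steps classed with this one are steps that start from one molecule, taken from a public data set and computed anew; they share one pattern of bonds with it: a carbon-oxygen bond forms, a carbon-oxygen bond breaks, a carbon-nitrogen single bond becomes a double bond and a carbon-nitrogen double bond becomes a single bond. Membership goes by the changing bonds and by which of them share an atom, not by what else the molecule bears; the largest member has 9 non-hydrogen atoms. Note to self on the reactant: it is an amidine, an open chain of five non-hydrogen atoms with no ring anywhere in the drawing. C6 is the amidine carbon, holding two nitrogens, the amino nitrogen by a single bond and N2 by a double bond. N2 bears the hydroxymethyl group through C7. Along the chain, C6 and O8 are three bonds apart, through N2 and C7, so the new partner of O8 lies in the same molecule. Now the bonds: C6-O8 forms and C7-O8 breaks. C6-N2 drops to a single bond, and C7-N2 rises to a double bond. At the saddle point the reacting atoms C6, N2, C7 and O8 form a ring of four atoms. The product is an imine with C7 as its methylene end, and C6 is now a saturated carbon bearing the amino group, the hydroxyl oxygen O8, N2 and one hydrogen. One level throughout, B3LYP-D3(BJ)/def2-SVP, geometries and harmonic frequencies included; 298.15 K, an ideal gas at 1 atm; in this class one molecule passes through the saddle point; each barrier is taken from the minimum at the reactant end of the path. A Gibbs free energy of activation adds to the electronic barrier the changes in zero-point energy, thermal enthalpy and, times minus the temperature, entropy. In free energy the barrier of this step reads 57.9 kcal/mol, in electronic energy 58.9 kcal/mol: they differ by the correction, -1.0 kcal/mol. The class is counted over 66 steps: their median correction is -1.5 kcal/mol, and four in five of them fall between -2.9 kcal/mol and -0.5 kcal/mol; the step told here lies inside that range. With only the electronic barrier of a further step in hand: take off 1.5 kcal/mol, keep 1.4 kcal/mol as margin; at least four of five counted steps lay inside. What the median correction gives here, 57.4 kcal/mol, misses the computed 57.9 kcal/mol by 0.5 kcal/mol: inside the margin.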